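`O=[C:8]=[CH2:7].COC[C:2]#[CH:4]>>COC[C:2]1=[CH:4][C:8](=O)[CH2:7]1`

`O=[C:8]=[CH2:7].C[Si](C)(C)[C:2]#[CH:4]>>C[Si](C)(C)[C:2]1=[CH:4][C:8](=O)[CH2:7]1`

The pair shown is made of two reactions of a single class: each time, from left to right as drawn, a [2+2] cycloaddition of a ketene with an alkyne to a cyclobutenone.

A single group separates the two reactions: the methoxymethyl member carries a methoxymethyl group on C2, the trimethylsilyl member a trimethylsilyl group. On the left-hand side of each reaction stand two molecules: ketene, with C7 as its methylene end and C8 as its carbonyl carbon, and a terminal alkyne, with C2 and C4 as its triple-bonded carbons and a hydrogen on C4. On the right-hand side stands one molecule, a cyclobutenone with a four-membered ring. The right-hand side has two bonds that the left-hand side lacks, C7-C2 and C8-C4. No bond is gone: C7-C8 is double on the left and single on the right, and C4-C2 is triple on the left and double on the right. The changed group therefore sits on an atom whose bonds change, on both sides: on the alkyne carbon C2 on the left, on the ring carbon C2 on the right. In the methoxymethyl member its methylene carbon makes that attachment, in the trimethylsilyl member its silicon.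

Only the kind of energy changes; level and medium stay B3LYP-D3(BJ)/def2-SVP and the gas phase; the four numbers rest on the structures optimised at B3LYP-D3(BJ)/def2-SVP, on which the harmonic frequencies are computed at the same level; either member's reaction energy is a difference between the separate, relaxed molecules of the two sides: right-hand side less left-hand side; reaction energies are ranked with their signs, the more negative being the lower, and not ranked at 1.0 kcal/mol or less apart; in the free energies the temperature is 298.15 K and each molecule is an ideal gas at 1 atm; where two molecules become one, the free motion of two is traded for vibration in one, and the entropy so lost puts the reaction energy in free energy above the electronic one.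

The methoxymethyl member's reaction energy in electronic energy amounts to -43.4 kcal/mol, the trimethylsilyl member's to -34.6 kcal/mol: a difference of 8.8 kcal/mol, and the methoxymethyl member lies lower.

For the reaction energy in free energy the calculation returns -26.6 kcal/mol for the methoxymethyl member and -19.0 kcal/mol for the trimethylsilyl member; the difference comes to 7.6 kcal/mol, and the lower value belongs to the methoxymethyl member.

The difference, the trimethylsilyl member's reaction energy less the methoxymethyl member's, is itself a reaction energy: that of a formal exchange, the trimethylsilyl member's reaction run forwards and the methoxymethyl member's run backwards.

From electronic energy to free energy, +16.8 kcal/mol is the shift of the methoxymethyl member's reaction energy and +15.6 kcal/mol that of the trimethylsilyl member's; the difference reads +8.8 kcal/mol in electronic energy and +7.6 kcal/mol in free energy and so changes by 1.2 kcal/mol.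

In this class, where 83 pairs of 74 reactions are counted, by size, reaction energies shift by 15.9 kcal/mol in the median and differences change by 0.7 kcal/mol; eight in ten differences change by no more than 1.4 kcal/mol; a lower member is named in electronic energy in 77 pairs; in free energy that member stays lower in 70, gives way in none, and the call is too close in 7; this pair is one of the pairs counted for the class.

On a further pair from this class, the difference in electronic energy serves as the estimate in free energy, to within 1.4 kcal/mol eight times out of ten; of the 77 ranked pairs the ranking survives in 70; single reaction energies are shifted at least twice as much, 15.9 kcal/mol against 0.7 kcal/mol in the median; the 1.4 kcal/mol reflects how the differences scatter, not how accurate the harmonic treatment is.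

Carried over unchanged, this pair's difference would be off by 1.2 kcal/mol, within the 1.4 kcal/mol allowed; and the methoxymethyl member keeps the lower reaction energy from electronic energy to free energy.

How often such an estimate holds was counted on some computed cases of the class; for further cases it may hold less often.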